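What sits at the reacting atoms can be read straight off the structures: `CC(C)O[C:1]1=[CH:11][C@H:9]2[CH2:2][CH2:7][C@@H:4]1[C:10](C#N)=[C:3]2C#N>>CC(C)O[c:1]1[cH:11][cH:9][c:3](C#N)[c:10](C#N)[cH:4]1.[CH2:2]=[CH2:7]`. The step drawn here, read from left to right, is a retro-Diels-Alder loss of an alkene from a bicyclooctadiene to an arene.

The reactant has two bridgehead carbons, C9 and C4, each bearing one hydrogen. Three two-carbon bridges join them. One bridge is the C11-C1 double bond, with an isopropoxy group on C1 and a hydrogen on C11. C1 is bonded directly to the bridgehead C4, and C11 to the bridgehead C9. The second bridge is the C10-C3 double bond, with a cyano group on each carbon; C10 is bonded to C4, and C3 to C9. The third bridge is saturated: C2 and C7 are methylene carbons, with C2 on C9 and C7 on C4, and they bear nothing beyond hydrogen. Any two of the three bridges, with the bridgehead carbons, make a six-membered ring.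

Two bonds break: C9-C2 and C4-C7. Each is a single bond from a bridgehead to a methylene carbon, and these two bonds tie the saturated bridge to the rest of the molecule. That bridge leaves as ethene, and C7-C2 rises to a double bond. The other product has a benzene ring built from C1, C11, C9, C3, C10 and C4: C9-C11, C9-C3, C1-C4 and C4-C10 gain double-bond character, and C11-C1 and C10-C3, drawn double in the reactant, become bonds of the new ring. On that ring C1 bears the isopropoxy group, C3 and C10 bear the cyano groups on neighbouring carbons, and C9, C11 and C4 each bear one hydrogen.

Barriers from the reactant at its lowest located minimum, in electronic energy, in the gas phase, on geometries optimised at B3LYP-D3(BJ)/def2-SVP. At M06-2X/def2-TZVP this step's barrier is 34.4 kcal/mol, at ωB97M-V/def2-TZVP 37.7 kcal/mol: a move by +3.3 kcal/mol. In its class, 112 steps computed alike, the same change comes to +3.2 kcal/mol in the median and to between +2.9 kcal/mol and +3.5 kcal/mol in eight of ten: this step lies inside that span. Add the class's median to a barrier at M06-2X/def2-TZVP: in eight of ten or more of these steps the sum lay within 0.3 kcal/mol of the barrier at ωB97M-V/def2-TZVP; on a next step of the class allow for as much. For this step too the sum came within the allowance: 37.6 kcal/mol, 0.1 kcal/mol from its barrier at ωB97M-V/def2-TZVP; taken as it is, the barrier at M06-2X/def2-TZVP misses that at ωB97M-V/def2-TZVP by 3.3 kcal/mol; this step is itself among the 112 steps counted.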